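Which bonds have to be made and broken in `CC(C)[CH2:7][C:3]1([Se@:8](C)=[O:2])CCC1>>CC(C)[CH:7]=[C:3]1CCC1.C[Se:8][OH:2]`? The step drawn here, read from left to right, is a selenoxide syn elimination. You have to make H7-O2, and you have to break H7-C7 and C3-Se8. Look at the reactant, `CC(C)[CH2:7][C:3]1([Se@:8](C)=[O:2])CCC1`. What is it? A selenoxide: Se8 carries O2 by a double bond, a methyl group, and C3. Now take C3. It is a member of a four-membered ring, and besides its two ring neighbours and Se8 it is bonded to C7. What hangs on C7? C7 is a methylene carbon holding H7, a second hydrogen and an isopropyl group. Where does H7 go? H7 passes from C7 to O2, and O2 ends as the hydroxy oxygen of `C[Se:8][OH:2]`, in which Se8 bears that hydroxy group and the methyl group. And the carbon skeleton? Se8 leaves C3, and C7-C3 rises to a double bond. You arrive at `CC(C)[CH:7]=[C:3]1CCC1`, an alkene with C3 in the ring and C7 outside it, C7 bearing the isopropyl group and one hydrogen. The geometries are those optimised in the gas phase, and a solvent model enters by single-point energies on them; barriers are told in electronic energy, at B3LYP-D3(BJ)/def2-SVP; a barrier is counted from the reactant at its lowest located minimum. For this step a barrier of 19.8 kcal/mol in the gas phase stands beside one of 22.3 kcal/mol in a conductor-like polarizable continuum model of acetonitrile; that makes a shift of +2.5 kcal/mol. In the class as counted, 134 steps, the shift of the barrier has +2.1 kcal/mol as its median and +0.8 kcal/mol to +3.0 kcal/mol as the span of eight in ten; this step, itself counted, lies within that span. With a further step of the class in view, its barrier in the gas phase plus 2.1 kcal/mol stands for the one in the conductor-like model of acetonitrile, in most cases within 1.3 kcal/mol, the span's greatest distance from the median; the margin speaks of the shift alone and leaves open whether the continuum model is right; at 1.3 kcal/mol the margin is over half of the median's 2.1 kcal/mol: the rule says which way the barrier shifts rather than how far. On the present step 19.8 kcal/mol plus 2.1 kcal/mol comes out at 21.9 kcal/mol; the calculation in the conductor-like model of acetonitrile gives 22.3 kcal/mol; the two lie 0.4 kcal/mol apart, inside the margin; with nothing added the gap would be 2.5 kcal/mol.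

How often such an estimate holds was counted on some computed cases of the class; for further cases it may hold less often.

With the geometries unchanged, a better level, ωB97M-V/def2-TZVP, gives this step a gas-phase barrier of 28.0 kcal/mol.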